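`FC(F)(F)[C:3]#[N+:5][O-:2].O=C1C=C(Cl)C(=O)[CH:9]=[CH:4]1`

The ring where the bonds change has five atoms at the saddle point, C3, N5, O2, C9 and C4, and they come from this reaction: `FC(F)(F)[C:3]#[N+:5][O-:2].O=C1C=C(Cl)C(=O)[CH:9]=[CH:4]1>>O=C1C=C(Cl)C(=O)[C@H:9]2[O:2][N:5]=[C:3](C(F)(F)F)[C@@H:4]12`.

Left side, then. `[O-:2][N+:5]#[C:3]C(F)(F)F` is a nitrile oxide: a chain of three atoms with the trifluoromethyl group on C3, a triple bond from C3 to N5, a formal plus charge on N5 and a formal minus charge on O2. `O=C1[CH:4]=[CH:9]C(=O)C(Cl)=C1` is a chlorinated quinone: a six-membered ring whose two carbonyl carbons are separated by two ring carbons on each side. That leaves two ring double bonds. One carries the chlorine, on a carbon with no label. The other, C4-C9, carries one hydrogen on each carbon.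

Which double bond does the chain add across? The right side says C4-C9: the chlorine-bearing carbon keeps its chlorine and its double bond. Which end goes where? C3 bonds to C4 and O2 bonds to C9. C9 is the ring carbon bonded to the carbonyl carbon next to the chlorine-bearing carbon, and C4 is bonded to the other carbonyl carbon.

So two bonds form in the same step, C3-C4 and O2-C9. C4-C9 drops to a single bond. C3-N5, triple as drawn, drops to a double bond. O2-N5 is drawn single on both sides of the arrow. The formal charges on N5 and O2 are gone in the product, where O2 links N5 to C9. C4 and C9 each end with four single bonds, one of them to hydrogen. No atom leaves: the product holds every atom of both reactants, and the new ring through O2, N5, C3, C4 and C9 shares an edge with the six-membered ring.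

No structure was relaxed in a solvent: each number there rests on single points at the gas-phase geometries and is set against the gas phase; energies are electronic, at B3LYP-D3(BJ)/def2-SVP, the barrier counted from the complex of the two partners; 0.5 kcal/mol or less counts as about the same. For this step the calculation gives a barrier of 12.0 kcal/mol in the gas phase. Acetonitrile lowers the barrier by 0.1 kcal/mol in the conductor-like model and raises it by 0.1 kcal/mol in SMD: both count as about the same as in the gas phase. Toluene lowers the barrier by 0.1 kcal/mol in the conductor-like model and raises it by 0.6 kcal/mol in SMD: the first counts as about the same as in the gas phase. C3 keeps its trifluoromethyl group throughout the step. In the conductor-like model the barrier comes out about the same in acetonitrile and in toluene: 0.0 kcal/mol apart. The chlorine-bearing carbon is bonded to neither C4 nor C9. Charges are IAO charges. The labelled atoms are C3, N5 and O2 of the nitrile oxide and C4 and C9 of the quinone as drawn: at them C3-C4 and O2-C9 form, C4-C9 drops to a single bond and C3-N5 drops to a double bond. The labelled atoms bear 0.19 e less charge, whatever its sign, at the transition state than at the reactant end of the path. Take 100 steps computed alike whose labelled atoms bear over 0.10 e less charge, signs aside, at the transition state: acetonitrile in the conductor-like model lowers the barrier in 30 of them, leaves it about the same in 35 and raises it in 35; this step is among the 35 with about the same barrier; in SMD acetonitrile leaves this step's barrier about the same.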